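`O=[S@:2]1[CH2:3][CH:9]=[CH:7][C@@H:4](c2ccccc2F)[O:5]1>>O=[S:2]=[O:5].Fc1ccccc1/[CH:4]=[CH:7]\[CH:9]=[CH2:3]`

`O=[N+]([O-])c1cccc([C@H:4]2[CH:7]=[CH:9][CH2:3][S@@:2](=O)[O:5]2)c1>>O=[N+]([O-])c1cccc(/[CH:4]=[CH:7]\[CH:9]=[CH2:3])c1.O=[S:2]=[O:5]`

Read from left to right, both reactions drawn here are of one class: each is a retro-hetero-Diels-Alder loss of sulfur dioxide from a sultine to a diene.

What stays the same in the 2-fluorophenyl member and the 3-nitrophenyl member is the ring that reacts. Each molecule holds a six-membered ring of S2, C3, C9, C7, C4 and O5, closed by the O5-S2 bond. S2 carries a further oxygen atom, doubly bonded and outside the ring; C3 is a methylene carbon; C9 and C7 share the one carbon-carbon double bond of this ring; C4 bears a hydrogen atom and an aryl group. In each member two bonds break, C3-S2 and C4-O5, and no new bond forms between atoms that start apart. C3-C9 rises to a double bond, C7-C4 rises to a double bond, and C9-C7 drops to a single bond. O5-S2 gains double-bond character.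

The one change between the members lies on the aryl group, which is attached directly to C4, an atom whose bond to O5 is lost. In the 2-fluorophenyl member a fluorine atom stands ortho to that attachment; in the 3-nitrophenyl member a nitro group stands meta to it. Neither of these two groups stands on a reacting atom or on an atom next to one. The products of each member are sulfur dioxide, built from S2, O5 and the outer oxygen, and a diene running C3, C9, C7, C4, with the aryl group and C9 drawn cis on the C7-C4 double bond.

No structure is optimised anew for the other kind of energy: geometries and harmonic frequencies are those of B3LYP-D3(BJ)/def2-SVP; no lower barrier is named where the two lie within 1.0 kcal/mol; a barrier means, for both members, the height above the reactant at its lowest located minimum; the level B3LYP-D3(BJ)/def2-SVP and the gas phase apply to every barrier here; a free energy here means 298.15 K and an ideal gas at 1 atm for every molecule. Each member's transition state is the exo one; the endo paths are not compared here.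

The 2-fluorophenyl member's barrier stands at 22.4 kcal/mol and the 3-nitrophenyl member's at 20.3 kcal/mol in electronic energy, a gap of 2.1 kcal/mol with the 3-nitrophenyl member as the lower.

For the 2-fluorophenyl member the barrier in free energy is 21.1 kcal/mol, for the 3-nitrophenyl member it is 19.2 kcal/mol; between the two lies a gap of 1.9 kcal/mol, the 3-nitrophenyl member being the lower.

The 2-fluorophenyl member's barrier moves by -1.3 kcal/mol from electronic energy to free energy, the 3-nitrophenyl member's by -1.1 kcal/mol; the gap between the two, counted as the 3-nitrophenyl member's barrier less the 2-fluorophenyl member's, changes from -2.1 kcal/mol to -1.9 kcal/mol, by 0.2 kcal/mol.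

With 240 pairs of 221 reactions of this class counted, a single barrier moves by a median of 2.0 kcal/mol, the gap of a pair by a median of 0.3 kcal/mol, signs left aside; eight of ten gaps stay within 0.6 kcal/mol; the order that is called in electronic energy, in 117 pairs, stands in free energy in 109, is turned round in none and is too close to call in 8; the count takes in this pair too.

If a further pair of this class is in question, the estimate of the gap in free energy is the gap in electronic energy, to within 0.6 kcal/mol in eight cases of ten; against a gap's 0.3 kcal/mol, a barrier's own median move is 2.0 kcal/mol: twice as much or more; what is counted is what the change of the kind of energy does to a pair's gap, not the error of the harmonic treatment.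

For this pair the gap's move is 0.2 kcal/mol: within the 0.6 kcal/mol that covers eight cases of ten; the pair's order holds: the 3-nitrophenyl member has the lower barrier in electronic energy and in free energy.

How often such an estimate holds was counted on some computed cases of the class; for further cases it may hold less often.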